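I start at the reactant end of the path. Two separate molecules stand there, with no bond between them. The reaction as drawn is `Clc1ccc([N:9]=[N+:2]=[N-:4])cc1.C=CC(=O)[CH:6]=[CH2:8]>>C=CC(=O)[C@H:6]1[N:9](c2ccc(Cl)cc2)[N:2]=[N:4][CH2:8]1`.

I read the left side. The azide has three nitrogens in a row. N9 is the one bonded to the aromatic ring, which carries chlorine at the position opposite N9. N2 is the middle nitrogen, with the formal plus charge. N4 is the terminal nitrogen, with the formal minus charge. Now the other molecule. It is a ketone with a vinyl group on each side of the carbonyl carbon. C6 is the alkene carbon bonded to the carbonyl carbon. C8 is the methylene end of that same vinyl group. The second vinyl group carries no label, and it stays as drawn on the right side.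

As drawn, from left to right, this step is a 1,3-dipolar cycloaddition of an azide to an alkene.

I write down what must change. Two bonds form, N9-C6 and N4-C8. N9-N2 drops to a single bond. C6-C8 drops to a single bond. On the right side, N2 and N4 share a double bond, and N9 keeps its aromatic ring. C6 carries the carbonyl group and a hydrogen there, and C8 is a methylene group bonded to N4. The drawn product holds a ring of five atoms.

Now I walk the path. The setting, unless another is named: electronic energy, B3LYP-D3(BJ)/def2-SVP, the gas phase, with a barrier measured from the complex of the two partners. Charges are IAO charges and bond orders are Wiberg bond orders in the IAO basis.

The atoms to watch are N9 and C6, then N4 and C8. In the calculation, the point at 4% of the stretch of the path in which the bonds change has an electronic energy at B3LYP-D3(BJ)/def2-SVP in the gas phase of 8.4 kcal/mol above the complex of the two partners, with 2.60 Å for N9-C6 (bond order 0.05), 2.47 Å for N4-C8 (0.08).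

Where does the transition state lie? The transition state comes at 44% of the stretch of the path in which the bonds change. The reacting atoms form a ring of five atoms there. The shape is s-cis: the oxygen of the carbonyl group on C6 stands on the same side of its bond to C6 as the double bond C6-C8.

How high is that transition state? The calculation gives a barrier of 18.7 kcal/mol at B3LYP-D3(BJ)/def2-SVP in the gas phase, in electronic energy, above the complex of the two partners. Beside it stands a barrier of 22.7 kcal/mol at ωB97M-V/def2-TZVP//B3LYP-D3(BJ)/def2-SVP in the gas phase, in electronic energy, above the complex of the two partners.

Is this transition state early or late? Early or late is judged here by the bond orders: on average the two forming bonds have come 38% of their way at the transition state (early under 40%, late over 60%), which makes it early; the place on the way, in per cent of the stretch, is a second measure. I note the shape of the whole path as well. The path runs in one stage.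

I return to N9-C6 and N4-C8 once more. On the computed path, the point at 96% of the stretch of the path in which the bonds change has an electronic energy at B3LYP-D3(BJ)/def2-SVP in the gas phase of 5.7 kcal/mol below the complex of the two partners, with 1.62 Å for N9-C6 (bond order 0.85), 1.49 Å for N4-C8 (0.98).

At 96% of that stretch the path is not yet at its end: the energy there lies 9.8 kcal/mol above the minimum at the product end of the path. The whole step has a reaction energy of -15.5 kcal/mol at B3LYP-D3(BJ)/def2-SVP in the gas phase, in electronic energy, between the minima at the two ends of the path.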